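`CC/[N:8]=[C:4](C)/[CH:2]=[C:7](/C)[O:3][C:1](C)=O>>CC[N:8](/[C:4](C)=[CH:2]\[C:7](C)=[O:3])[C:1](C)=O`

`C[C:1](=O)[O:3]/[C:7](C)=[CH:2]\[C:4](C)=[N:8]\C(F)(F)F>>C[C:1](=O)[N:8](C(F)(F)F)/[C:4](C)=[CH:2]\[C:7](C)=[O:3]`

Each of the two reactions drawn here, read from left to right, is a 1,5-shift of an acyl group from oxygen to nitrogen.

Both reactions run along one chain of atoms, O3, C7, C2, C4 and N8, and in both an acetyl group starts on O3 and ends on N8. Each starting molecule is an enol acetate that also carries an imine. O3 is bonded to the acetyl carbon C1, C7 bears a methyl group and a double bond to C2, and C4 bears a methyl group and a double bond to N8. N8-C1 forms and O3-C1 breaks. In the same step N8-C4 drops to a single bond, C4-C2 rises to a double bond, C2-C7 drops to a single bond, and C7-O3 rises to a double bond. One group is changed, the group on N8: the ethyl member has an ethyl group there, the trifluoromethyl member a trifluoromethyl group. This group is bonded directly to a reacting atom, the nitrogen that receives the acetyl group, and none of its own bonds is among those that change. Each product is an amide whose N8 carries the acetyl group, C4 and the varied group, and C7 is now a ketone carbon.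

The zero of both barriers is the reactant at its lowest located minimum; the numbers compared are barriers at B3LYP-D3(BJ)/def2-SVP in the gas phase; each structure is optimised at B3LYP-D3(BJ)/def2-SVP, and the harmonic frequencies are computed on it at the same level; at 1.0 kcal/mol or less a gap counts as too close to call; the free energies are for 298.15 K, each molecule taken as an ideal gas at 1 atm. In electronic energy one finds a barrier of 5.4 kcal/mol for the ethyl member and of 12.5 kcal/mol for the trifluoromethyl member, a gap of 7.1 kcal/mol with the ethyl member as the lower. In free energy the barrier is 8.2 kcal/mol for the ethyl member and 13.4 kcal/mol for the trifluoromethyl member; the gap is 5.2 kcal/mol, and the lower barrier is the ethyl member's. Going from electronic energy to free energy, the barrier of the ethyl member moves by +2.8 kcal/mol, that of the trifluoromethyl member by +0.9 kcal/mol; taken as the trifluoromethyl member's barrier less the ethyl member's, the gap is +7.1 kcal/mol in electronic energy and +5.2 kcal/mol in free energy, a move of 1.9 kcal/mol. With 171 pairs of 150 reactions of this class counted, barriers move by 2.2 kcal/mol in the median, gaps by 0.4 kcal/mol, each taken without its sign; in eight of ten pairs the gap moves by 1.0 kcal/mol at most; of the 103 pairs whose gap is called in electronic energy, the order in free energy is the same in 92, the reverse in none and too close to call in 11; the count takes in this pair too. Turning to a further pair of the class, take the gap in electronic energy as the estimate of the gap in free energy, usually to within 1.0 kcal/mol; against a gap's 0.4 kcal/mol, a barrier's own median move is 2.2 kcal/mol: twice as much or more; what is counted is what the change of the kind of energy does to a pair's gap, not the error of the harmonic treatment. Worked on this pair: a move of 1.9 kcal/mol, beyond the allowance of 1.0 kcal/mol; the order of the two holds, with the ethyl member the lower in electronic energy as in free energy.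

How often such an estimate holds was counted on some computed cases of the class; for further cases it may hold less often.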